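How high is the barrier when a copper complex breaks the carbon-bromine bond of a bromopyridine? The drawing sets out the case, a copper amidate complex and a bromopyridine bearing a vinyl sulfone: `O=S(=O)(/C=C/c1cc[c:5]([Br:1])nc1)c1ccc(F)cc1.[Cu:7]<-1(<-[NH:6](C)CC[NH:4]1C)[N:2]1C(=[O:3])CCC1>>[Cu:7]<-1(<-[NH:6](CC[NH:4]1C)C)([Br:1])([c:5]1ncc(cc1)/C=C/S(=O)(c1ccc(cc1)F)=O)[N:2]1CCCC1=[O:3]`. What happens here is the cleavage of an aryl-halogen bond at a neutral copper complex, an oxidative addition. Atom Br1 sits on C5, the ring carbon beside the pyridine nitrogen, and the vinyl sulfone carries a fluorophenyl group on sulfur. The ligands on Cu7 at the start include dimethylethylenediamine and a deprotonated pyrrolidinone. Atom O3 sits on the carbon next to N2, and H4 and H6 sit on the diamine nitrogens. The source of energies and geometries is OrbMol v2 (a neural network potential). The complex was taken as a singlet throughout. The two molecules form one complex at the start. The aryl halide is not yet bound to Cu7 at the start, and its approach is part of the climb. In the drawing Cu7-C5 and Cu7-Br1 form while C5-Br1 breaks.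

The forecaster saw the structures, the type of step, the method and a remark on the start, and no number. The forecaster read Cu7 as an electron-rich centre, fed by both nitrogens of the neutral diamine and by the anionic amidate N2, with O3 on hand for extra support. Reaching the copper of the product still looked costly, as copper holds its d electrons tightly, and the forecaster took the barrier to be substantial and the step uphill. The forecaster judged the substrate helpful, reasoning that C5 beside the pyridine nitrogen and the strongly withdrawing vinyl sulfone para to C5 together lowered the acceptor orbital of the C5-Br1 bond and stabilised negative charge building on the ring. That placed the barrier below that of a plain aryl bromide, while the loss of weak contact energy, with the halide lying beside the complex, kept the forecaster from going further down. The product appeared as a crowded copper species held up by a strong Cu7-C5 bond to an electron-poor pyridyl, and with the gas phase offering no help with charge separation, the forecaster placed it above the start. The saddle point was taken as late, as suits an uphill step, with Cu7-C5 almost formed, C5-Br1 well stretched and the bromide moving onto the metal.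

OrbMol v2 imitates ωB97M-V/def2-TZVPD, and a small network trained at that level on like steps corrected the electronic energies. Zero-point energy is left out of the electronic energies. Values are gas-phase electronic energy, counted from the first minimum. The complex makes a climb of 15.0 kcal/mol to the saddle point. One conformer and arrangement of the partners was followed, and a lower one is not ruled out. The guess for the barrier, 24.0 kcal/mol, ended up 9.0 kcal/mol too high. The step ends 6.7 kcal/mol above its start, leaving an activation barrier of 8.3 kcal/mol for the way back. The guess for the end minus the start, 8.0 kcal/mol, lay 1.3 kcal/mol too high.

The geometry begins with the bond that breaks. At the transition state C5-Br1 comes to 2.34 Å; it is 1.91 Å before the step and 3.06 Å after the step. For C5-Br1 in the transition structure the forecast stood at 2.20 Å, 0.14 Å too short. Cu7-C5 is 1.96 Å at the saddle and 1.90 Å after the step. On Cu7-C5 in the transition structure the forecaster named 1.98 Å, which is 0.02 Å too long. At the saddle point Cu7-Br1 is 2.35 Å, after the step 2.37 Å. Cu7-N2 moves from 1.98 Å in the transition state to 1.92 Å after the step. The angle C5-Cu7-Br1 passes from 65° at the transition state to 91° after the step. At the saddle point the angle N2-Cu7-C5 is 89°, after the step 82°. The last pair of distances follows O3 and the hydrogens on the diamine nitrogens. The distance H4···O3 measures 1.9 Å at the saddle point, against 2.0 Å before the step and 2.7 Å after the step. At the saddle point H6···O3 stands at 4.0 Å; it is 4.9 Å before the step and 2.1 Å after the step. Just this one step of the cycle was computed.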